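Reaction as drawn, for the groups on and next to the reacting atoms: `CC(=O)[C:6]1=[C:8](C)[CH2:1][O:9][C:3](=O)[CH2:5]1>>CC(=O)[C:6]([C:8](C)=[CH2:1])=[CH2:5].O=[C:3]=[O:9]`. As drawn, from left to right, this step is a retro-hetero-Diels-Alder loss of carbon dioxide from a 3,6-dihydro-2-pyranone to a diene. The reactant is a six-membered ring of five carbons and one oxygen, running C6, C8, C1, O9, C3, C5 and closing on C6. C6 carries an acetyl group and C8 a methyl group, and these two ring carbons share the ring's carbon-carbon double bond. C1 is a methylene, bonded to C8 and to the ring oxygen O9. C5 is the other methylene, bonded to C6 and to C3. C3 is the ester carbonyl carbon, with a doubly bonded oxygen outside the ring and a single bond to O9. Two molecules stand on the product side. One is the open-chain diene, with C5 and C1 as its methylene ends and C6 and C8 as its inner carbons. The other is carbon dioxide, built from C3, O9 and the carbonyl oxygen on C3. Two bonds break: C5-C3 and C1-O9. No pair of atoms is newly joined on the product side; the new double bonds stand between atoms already bonded. C5-C6, C8-C1 and O9-C3 each rise to a double bond, and C6-C8 drops to a single bond. Electronic energies in the gas phase are used throughout; the two levels differ in how the energy is computed, not in the structures: the geometries are those of B3LYP-D3(BJ)/def2-SVP; by reaction energy is meant the difference between the separate, relaxed molecules of the two sides. This step's reaction energy reads 1.6 kcal/mol at B3LYP/def2-SVP and 5.9 kcal/mol at B3LYP-D3(BJ)/def2-SVP, a shift of +4.3 kcal/mol. Among the 492 steps counted for this class, the median shift is +4.3 kcal/mol and eight of ten fall between +3.6 kcal/mol and +5.9 kcal/mol; among those counted, this step lies inside that span. On a further step of the class, add 4.3 kcal/mol to the value at B3LYP/def2-SVP, and the result estimates that step's reaction energy at B3LYP-D3(BJ)/def2-SVP, usually to within 1.6 kcal/mol (how far that span reaches from its median); what the margin covers is the shift's spread among the counted steps, not the error of either level. Worked on this step, 1.6 kcal/mol plus 4.3 kcal/mol makes 5.9 kcal/mol: the value at B3LYP-D3(BJ)/def2-SVP, to the tenth.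

How often such an estimate holds was counted on some computed cases of the class; for further cases it may hold less often.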